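Two bonds have to be made and one broken in `COC(=O)OC(C)(C)[C:3]#[CH:6].C1CO[BH:2]O1>>COC(=O)OC(C)(C)/[CH:3]=[CH:6]/[B:2]1OCCO1`: C6-B2 and C3-H2 form, and B2-H2 breaks. The step drawn here, read from left to right, is a hydroboration of an alkyne by a free monomeric borane, boron and hydrogen adding to one side over four centres. The alkyne `[CH:6]#[C:3]C(C)(C)OC(=O)OC` ends in C6, which bears one hydrogen atom, and its other triple-bonded carbon, C3, is joined to a carbon that holds two methyl groups and the oxygen of a methyl carbonate. C3 bears no hydrogen atom in the alkyne, and C6 bears its one hydrogen atom on both sides of the arrow. Neither the carbonate nor the methyl groups take part in any drawn bond change. The borane `[BH:2]1OCCO1` is a five-membered ring of boron, two oxygen atoms and two carbon atoms. Its boron is B2, and the hydrogen atom on B2 is H2. On the left B2 holds two oxygen atoms and H2; on the right it holds the same two oxygen atoms and C6. In the drawn product `COC(=O)OC(C)(C)/[CH:3]=[CH:6]/[B:2]1OCCO1`, B2 is bonded to C6 and the former H2 to C3, and C6-C3 is drawn as a double bond. Boron thus stands on the terminal carbon C6 and hydrogen on the inner carbon C3. Open at this stage are the place of the transition state on the path, its height and its character as early or late.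

Energies are given in electronic energy at B3LYP-D3(BJ)/def2-SVP in the gas phase and a barrier is counted from the complex of the two partners, unless something else is named. Likewise, by bond order is meant the Wiberg bond order in the IAO basis. On the way up, the atoms to look at are B2, H2, C3 and C6. 25% of the way along the stretch of the path in which the bonds change, the electronic energy at B3LYP-D3(BJ)/def2-SVP in the gas phase lies 33.3 kcal/mol above the complex of the two partners; C6-B2 measures 2.01 Å (bond order 0.30), C3-H2 measures 2.05 Å (0.02), B2-H2 measures 1.22 Å (0.85). Where does the transition state lie on this stretch? The transition state is reached at 38% of the stretch of the path in which the bonds change. How high does it stand? The calculation gives a 39.4 kcal/mol barrier at B3LYP-D3(BJ)/def2-SVP in the gas phase, in electronic energy, above the complex of the two partners. Beside it stands a 38.2 kcal/mol barrier at ωB97M-V/def2-TZVP//B3LYP-D3(BJ)/def2-SVP in the gas phase, in electronic energy, above the complex of the two partners. Is this transition state early or late? Early or late is judged here by the bond orders: on average the three forming and breaking bonds have come 33% of their way at the transition state (early under 40%, late over 60%), which makes it early; the place on the way, in per cent of the stretch, is a second measure. The path runs in one stage. Beyond the transition state the atom to watch is H2, bound to B2 in the borane and to C3 in the drawn product. 49% of the way along the stretch of the path in which the bonds change, the electronic energy at B3LYP-D3(BJ)/def2-SVP in the gas phase lies 31.5 kcal/mol above the complex of the two partners; C6-B2 measures 1.64 Å (bond order 0.73), C3-H2 measures 1.36 Å (0.46), B2-H2 measures 1.36 Å (0.40). At 49% of that stretch the path is not yet at its end: the energy there lies 76.8 kcal/mol above the minimum at the product end of the path. The whole path has a -45.3 kcal/mol reaction energy at B3LYP-D3(BJ)/def2-SVP in the gas phase, in electronic energy, between the minima at the two ends of the path.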